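The step is drawn as `CC[C:7](=[O:4])/[C:9](C(F)(F)F)=[C:1](/C)[O:2][C:3](C)=O>>CC/[C:7]([O:4][C:3](C)=O)=[C:9](\C(F)(F)F)[C:1](C)=[O:2]`. As drawn, from left to right, this step is a 1,5-shift of an acyl group between the two oxygens of an enol ester of a 1,3-dicarbonyl compound. In the reactant, C7 is a ketone carbon: it carries an ethyl group, a double bond to O4 and a single bond to C9. C9 carries a trifluoromethyl group and bears no hydrogen. A double bond joins C9 to C1, which carries a methyl group and O2. O2 is the enol oxygen and links C1 to C3. C3 is the carbonyl carbon of an acetyl group, with its own methyl group and its own doubly bonded oxygen, and both of these stay on C3 on each side of the arrow. The five atoms O4, C7, C9, C1 and O2 make up an open chain, with C3 attached at the O2 end. At the other end, O4 is bonded to C7 alone. The acetyl group changes its point of attachment: O2-C3 breaks and O4-C3 forms. Four bonds of the chain change their order. C7-C9 rises to a double bond, and C1-O2 rises to a double bond. O4-C7 drops to a single bond, and C9-C1 drops to a single bond. The ethyl, trifluoromethyl and methyl groups stay on C7, C9 and C1 respectively. New in the product are the enol ester linkage at O4 and the ketone carbonyl at C1, so that C9 now bears an acetyl group built from C1, O2 and the methyl group. Both barriers are electronic energies in the gas phase, counted from the reactant at its lowest located minimum, on geometries from B3LYP-D3(BJ)/def2-SVP. Between B3LYP/def2-SVP and B3LYP-D3(BJ)/def2-SVP this step's barrier moves by -0.2 kcal/mol: from 10.3 kcal/mol to 10.1 kcal/mol. For that change the class's median is -0.1 kcal/mol over 160 steps computed alike; eight of ten lie between -1.7 kcal/mol and +0.3 kcal/mol; this step lies inside that span. Between B3LYP/def2-SVP and B3LYP-D3(BJ)/def2-SVP the class's median move is small, -0.1 kcal/mol: on a next step of this class computed alike it is the allowance that counts: 1.6 kcal/mol around the barrier at B3LYP/def2-SVP with the median added, as in eight of ten or more of these steps. For this step too the sum came within the allowance: 10.2 kcal/mol, 0.1 kcal/mol from its barrier at B3LYP-D3(BJ)/def2-SVP.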